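Let us put the step on the board and read it slowly: `CC(=O)[N-:2][N+:1](C)=[CH2:7].CCOC(=O)[C:4]#[CH:8]>>CCOC(=O)[C:4]1=[CH:8][N:2](C(C)=O)[N:1](C)[CH2:7]1`.

On the left we have `[CH2:7]=[N+:1](C)[N-:2]C(C)=O`. N2 carries the acetyl group and a negative formal charge, its neighbour N1 carries a methyl group and a positive formal charge, and N1 is double-bonded to the methylene end C7. The partner `[CH:8]#[C:4]C(=O)OCC` has the ethyl ester group on C4, and the other alkyne carbon, C8, carries one hydrogen. Reading across to the right, C7-C4 forms and N2-C8 forms, so C4 with its ester group is joined to C7, and N2 with its acetyl group is joined to C8. C7-N1 drops to a single bond, and C4-C8, drawn triple on the left, is drawn double on the right. The product as drawn holds a five-membered ring. As drawn, from left to right, this step is a 1,3-dipolar cycloaddition of an azomethine imine to an alkyne.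

We have one set of structures for this step. The saddle point and the minima on both sides were optimised at B3LYP-D3(BJ)/def2-SVP, and every other level we discuss is a single point on those geometries. So what is open? How high is the barrier at the level of the geometry? What does each other level do to that barrier, with the structures left as they are? And what becomes of the reaction energy? The level is B3LYP-D3(BJ)/def2-SVP in the gas phase, the energies are given in electronic energy and a barrier is counted from the separated molecules, unless something else is named.

We take the shifts first, and we change the name of the level one part at a time where we can. We begin with the basis set held as it is. Set against B3LYP-D3(BJ)/def2-SVP, B3LYP/def2-SVP//B3LYP-D3(BJ)/def2-SVP raises the barrier, counted from the separated molecules, by 7.7 kcal/mol; both barriers are in electronic energy in the gas phase. Next the basis set changes. Set against B3LYP-D3(BJ)/def2-SVP, B3LYP/6-31G(d)//B3LYP-D3(BJ)/def2-SVP raises the barrier, counted from the separated molecules, by 7.7 kcal/mol (this shift includes the effect of dropping the dispersion correction); both barriers are in electronic energy in the gas phase. With that basis set kept, we move to a second functional. Set against B3LYP-D3(BJ)/def2-SVP, M06-2X/6-31G(d)//B3LYP-D3(BJ)/def2-SVP raises the barrier, counted from the separated molecules, by 2.8 kcal/mol; both barriers are in electronic energy in the gas phase. The last level on our board has a functional and a basis set of its own. Set against B3LYP-D3(BJ)/def2-SVP, ωB97X-D/def2-TZVP//B3LYP-D3(BJ)/def2-SVP raises the barrier, counted from the separated molecules, by 5.9 kcal/mol; both barriers are in electronic energy in the gas phase.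

Now the barriers themselves, in that order of levels. We start from the geometry's own level, where the step has a barrier of 2.0 kcal/mol above the separated molecules, in electronic energy at B3LYP-D3(BJ)/def2-SVP in the gas phase. Holding the basis set, the calculation gives a barrier of 9.7 kcal/mol above the separated molecules, in electronic energy at B3LYP/def2-SVP//B3LYP-D3(BJ)/def2-SVP in the gas phase. With the change of basis set, the step has a barrier of 9.7 kcal/mol above the separated molecules, in electronic energy at B3LYP/6-31G(d)//B3LYP-D3(BJ)/def2-SVP in the gas phase. Under the second functional, we write down a barrier of 4.8 kcal/mol above the separated molecules, in electronic energy at M06-2X/6-31G(d)//B3LYP-D3(BJ)/def2-SVP in the gas phase. The last level on the board puts the step at a barrier of 7.9 kcal/mol above the separated molecules, in electronic energy at ωB97X-D/def2-TZVP//B3LYP-D3(BJ)/def2-SVP in the gas phase.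

Now the reaction energies, in that order again. The step from the two reactants to the ring carries a -74.5 kcal/mol reaction energy between the separate, relaxed molecules of the two sides, in electronic energy at B3LYP-D3(BJ)/def2-SVP in the gas phase. Next on the board stands a -67.1 kcal/mol reaction energy between the separate, relaxed molecules of the two sides, in electronic energy at B3LYP/def2-SVP//B3LYP-D3(BJ)/def2-SVP in the gas phase. The change of basis set brings us to a -66.8 kcal/mol reaction energy between the separate, relaxed molecules of the two sides, in electronic energy at B3LYP/6-31G(d)//B3LYP-D3(BJ)/def2-SVP in the gas phase. The second functional gives us a -77.0 kcal/mol reaction energy between the separate, relaxed molecules of the two sides, in electronic energy at M06-2X/6-31G(d)//B3LYP-D3(BJ)/def2-SVP in the gas phase. We close with a -72.7 kcal/mol reaction energy between the separate, relaxed molecules of the two sides, in electronic energy at ωB97X-D/def2-TZVP//B3LYP-D3(BJ)/def2-SVP in the gas phase.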